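Can you take me through this step from its structures, and tell me how far its barrier depends on the kind of calculation?

Start from what sits on the reacting atoms in the drawing: `CO[Si](OC)(OC)[C@@H:4]([C:7]#[CH:2])[O:8][CH:1]=[CH2:5]>>CO[Si](OC)(OC)[CH:4]=[C:7]=[CH:2][CH2:5][CH:1]=[O:8]`. As drawn, from left to right, this step is a propargyl Claisen-type [3,3]-sigmatropic rearrangement to an allene.

The reactant has one stereocentre, C4. That carbon bears four different things: a hydrogen, a trimethoxysilyl group, the ethynyl group made of C7 and C2, and the oxygen O8. C7 carries no hydrogen and C2 carries one, so C2 is the terminal carbon of the triple bond. O8 links C4 to a vinyl group, which makes the reactant an ether. In that vinyl group, C1 bears one hydrogen and is bound to O8, and C5 is the methylene end. No bond to silicon changes in this step, and the three methoxy groups stay as they are.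

Now the bonds. Six of them change. The new bond is C5-C2, which joins the methylene end of the vinyl group to the terminal carbon of the triple bond. The bond that is lost is O8-C4, the link between the oxygen and the carbon bearing silicon. The other four change order as drawn: C1-O8 rises to a double bond, C5-C1 drops to a single bond, C4-C7 rises to a double bond, and C7-C2 passes from triple to double. At the saddle point the reacting atoms C4, C7, C2, C5, C1 and O8 form a ring of six atoms.

The product is an open chain. New in it are an aldehyde at C1 and an allene across C4, C7 and C2, with C4 bearing the trimethoxysilyl group and a hydrogen, and C2 bearing a hydrogen and the methylene carbon C5.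

Barriers from the reactant at its lowest located minimum, in electronic energy, in the gas phase, on geometries optimised at B3LYP-D3(BJ)/def2-SVP. At B3LYP-D3(BJ)/def2-SVP this step's barrier is 24.6 kcal/mol, at ωB97M-V/def2-TZVP 29.8 kcal/mol: a move by +5.2 kcal/mol. Among the 112 steps of its class computed alike the median move is +4.7 kcal/mol; between +4.0 kcal/mol and +6.5 kcal/mol lie eight of ten: this step lies inside that span. A next step of this class computed alike: its barrier at B3LYP-D3(BJ)/def2-SVP plus the class's median, give or take 1.8 kcal/mol, is what to expect at ωB97M-V/def2-TZVP: it held in eight of ten or more of these steps. For this step the sum is 29.3 kcal/mol and the barrier at ωB97M-V/def2-TZVP 29.8 kcal/mol: 0.5 kcal/mol apart, within the allowance.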